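`[Cl-:6].C#C[CH2:4][Br:8]`

Let us start with the two bonds at stake: Cl6-C4 forms and C4-Br8 breaks, and both of them meet at the same carbon. The whole step reads `[Cl-:6].C#C[CH2:4][Br:8]>>C#C[CH2:4][Cl:6].[Br-:8]`. To fix names, partner A is `[Cl-:6]`, which bears Cl6, and partner B is `C#C[CH2:4][Br:8]`, which bears C4 and Br8. What do we see around the reacting centre? C4 is a methylene carbon. It carries two hydrogens, the bromine, and an ethynyl group with a terminal hydrogen at its outer end. The chloride arrives as a bare anion with a formal negative charge, and bromide departs with that same formal charge, so the charge has to travel across C4 from one halogen to the other.

That leaves us with plain questions for the board. How long are the two carbon-halogen contacts at the saddle point? Do the three atoms lie on a line? Where between reactant and product does the saddle point sit?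

We take the geometry before anything else. The optimised saddle point has lengths of 2.48 Å for Cl6-C4 and 2.63 Å for C4-Br8 at the transition state. For scale, the same structures show a C4-Br8 distance of 2.00 Å at the reactant end of the path and a Cl6-C4 distance of 1.84 Å at the product end of the path. On the question of the line, we find an angle Cl6-C4-Br8 of 163° at the transition state.

How far has each bond come in electronic terms? A word on bookkeeping is needed here: charges are IAO charges and bond orders are Wiberg bond orders in the IAO basis, at B3LYP-D3(BJ)/ma-def2-SVP (with p functions on hydrogen). With that settled, the saddle point carries a Cl6-C4 bond order of 0.36 at the transition state and a C4-Br8 bond order of 0.38. As for the course of events, along the path the bonds change in one stage, and the transition state is central.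

Now the charge that has to cross C4. Where is it at the saddle point? The chlorine begins with a charge of -0.99 e on Cl6 at the reactant end of the path and then has a charge of -0.68 e on Cl6 at the transition state. The bromine begins with a charge of -0.10 e on Br8 at the reactant end of the path and then has a charge of -0.66 e on Br8 at the transition state. Counted by fragment, partner A has given up 0.32 e of charge at the transition state.

Only now do we ask about energies, and we state our convention once: unless something else is named, an energy here is an electronic energy with zero-point energy at M06-2X/def2-TZVP on geometries from B3LYP-D3(BJ)/ma-def2-SVP (with p functions on hydrogen) in a conductor-like polarizable continuum model of acetonitrile, and a barrier is counted from the complex of the two partners; the geometries were optimised in that medium too. What does it cost to bring each partner into its saddle-point shape? A single atom has nothing to bend, and the computed decomposition says that the 0.0 kcal/mol of electronic energy to distort partner A, the 21.2 kcal/mol of electronic energy to distort partner B and the electronic interaction energy of -8.6 kcal/mol between them add up to the barrier of 12.6 kcal/mol in electronic energy above the separated molecules at B3LYP-D3(BJ)/ma-def2-SVP (with p functions on hydrogen) in a conductor-like polarizable continuum model of acetonitrile.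

How high is the climb from the complex? The calculation gives a barrier in electronic energy with zero-point energy above the complex of the two partners at M06-2X/def2-TZVP//B3LYP-D3(BJ)/ma-def2-SVP (with p functions on hydrogen) in a conductor-like polarizable continuum model of acetonitrile that comes to 17.7 kcal/mol. And where does the step end? We arrive at a reaction energy of -5.8 kcal/mol in electronic energy with zero-point energy between the minima at the two ends of the path at M06-2X/def2-TZVP//B3LYP-D3(BJ)/ma-def2-SVP (with p functions on hydrogen) in a conductor-like polarizable continuum model of acetonitrile.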